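On seeing the structures, the forecaster thought of a shift of one carbon across a short three-atom unit. The reaction is `[H]/N=[C:4](\C)[N:8](C)[C:5](NC)=[CH2:7]>>[H]/N=[C:4](\C)[CH2:7]/[C:5](NC)=[N:8]/C`. In the reactant `[H]/N=[C:4](\C)[N:8](C)[C:5](=[CH2:7])NC` the carbon C4 carries an imino group and a methyl group and is bonded to N8, which bears a methyl group of its own. N8 is bonded to C5 as well, and C5 holds a methylamino group and a double bond to the methylene carbon C7. In the product `[H]/N=[C:4](\C)[CH2:7]/[C:5](=[N:8]/C)NC` the same C4 is attached to C7. Between the two drawings N8-C4 breaks and C4-C7 forms. C5-C7 drops to a single bond, and N8-C5 rises to a double bond. The four reacting atoms C4, N8, C5 and C7 make up a ring of four atoms at the transition state.

The forecaster reasoned that a four-membered arrangement of this kind should be costly, because the migrating carbon would have to bridge both termini of the short unit. It reasoned further that polarity should bring the cost down. In the forecaster's view C4 was an electrophilic carbon and C7 a nucleophilic terminus fed by the two nitrogen atoms on C5. The forecaster pictured a tight arrangement resembling an ion pair, in which N8 would be partly released while C7 attacked C4. The forecaster concluded that both bonds would nonetheless have to be reorganised at once, so that the barrier should remain high in spite of the polar help. On the position of the saddle point, the forecaster argued that the product should be the more stable side, which would pull the transition state toward the reactant. It thought that the intrinsic difficulty of a four-membered shift would offset that pull, and its guess was a central transition state. Both changing distances were accordingly expected to be stretched well beyond bonding values, with the breaking bond expected to be the shorter of the two.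

The geometry of the saddle point comes before the energies. The calculation gives N8-C4 at 1.49 Å and C4-C7 at 2.27 Å at the transition state. For what follows, by bond order is meant the Wiberg bond order in the IAO basis, by charge the IAO charge, at B3LYP-D3(BJ)/def2-SVP on the data set's geometries. The two bonds that are exchanged show a bond order of 0.87 for N8-C4 at the transition state and a bond order of 0.29 for C4-C7. The two bonds that keep their atoms show a bond order of 1.08 for C5-C7 and a bond order of 1.42 for N8-C5. On how far each exchanged bond has changed: N8-C4 has made 12% of its change in bond order, and C4-C7 has made 30% of its change in bond order. At the transition state, N8-C4 is less advanced than C4-C7. On average the two forming and breaking bonds stand at 21% of their change in bond order at the transition state. The charges at the migrating carbon and its new partner are given as C4 with a charge of 0.27 e and C7 with a charge of -0.64 e, and the nitrogen appears as N8 with a charge of -0.12 e.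

The question of height needs a convention: the level is B3LYP-D3/TZVP in the gas phase and the energies are given in electronic energy, unless something else is named; a barrier is counted from the reactant as the data set optimised it on its own. The RGD1 data set reports no path followed from this saddle point at a DFT level; it assigned the saddle point to this reaction with a trained classifier; the energies, at B3LYP-D3/TZVP, are the set's own, and the bond orders and charges are ours, at B3LYP-D3(BJ)/def2-SVP on the set's geometries. The data set lists this step in the opposite direction: the side told here as the reactant is the one that it lists as the product, and the barrier told here is counted from the data set's own energies of the saddle point and of that side. For the forward step the calculation gives a barrier in electronic energy at B3LYP-D3/TZVP in the gas phase (above the reactant as the data set optimised it on its own) that comes to 49.0 kcal/mol. The balance between the two sides is a reaction energy in electronic energy at B3LYP-D3/TZVP in the gas phase (between the molecules of the two sides, each as the data set optimised it on its own) that comes to -7.3 kcal/mol. For the way back the calculation gives a reverse barrier in electronic energy at B3LYP-D3/TZVP in the gas phase (above the product as the data set optimised it on its own) that comes to 56.2 kcal/mol.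

The verdicts can now be set down item by item. On the barrier: the blind forecast of 34.0 kcal/mol for the barrier in electronic energy at B3LYP-D3/TZVP in the gas phase (above the reactant as the data set optimised it on its own) lies 15.0 kcal/mol under the calculated value. On the position of the saddle point: the blind forecast that the transition state would be central does not hold: the transition state is early. On the breaking bond: the blind forecast of 1.90 Å for N8-C4 at the transition state is 0.41 Å longer than the calculated value. On the forming bond: the forecast of 2.10 Å for C4-C7 is 0.17 Å shorter than the calculated value.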